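The forecaster saw the drawn structures, the list of bonds that change, the level of theory and the medium, and nothing that a calculation yields: no energy, no length, no bond order. The reaction is `[O:5]=[CH2:4].C[CH2:6][NH:2]NN>>C[CH2:6][O:5][CH2:4][NH:2]NN`, and partner A is `[CH2:4]=[O:5]`, which bears C4 and O5, and partner B is `C[CH2:6][NH:2]NN`, which bears N2 and C6. Read off the drawing, the carbonyl carbon is inserted between a nitrogen and its ethyl group. C4-N2 forms, C6-O5 forms and C6-N2 breaks, and the carbonyl bond C4-O5 drops to a single bond. The reacting atoms N2, C4, O5 and C6 form a ring of four atoms at the transition state. N2 also bears the chain of two further nitrogens, and C6 bears a methyl group.

The forecaster pictured the step as an alkyl shift within that ring, with C6 passing from nitrogen to oxygen, and mistakenly likened it to a backside displacement, though so small a ring allows only a frontside one. It reasoned that such a transfer should be costly, since C6 would have to become roughly pentacoordinate on the way. The forecaster judged the nitrogen to be a poor leaving group unless the attack on C4 had already made it positive. The two further nitrogens were expected to take electron density from N2 and to weaken its attack on the carbonyl carbon. The methyl group on C6, the forecaster thought, would help the migrating carbon to carry a partial positive charge. From this balance the forecaster expected a barrier above that of an ordinary nucleophilic addition, but it expected one below that of a four-centre shift lacking the help of a lone pair. For the geometry, the forecaster reasoned that the nitrogen attack should come first and drive the migration. The migrating carbon was expected to sit about midway between its old and its new partner, and the new contact to oxygen was expected to be the slightly longer of the two. With the migration midway and the addition advanced, the forecaster concluded that the transition state would be central.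

The optimised saddle point is characterised by a single imaginary frequency of 540i cm-1. The bond that is given up comes out with C6-N2 at 2.15 Å at the transition state, set against C6-N2 at 1.46 Å at the reactant end of the path. The blind forecast of 2.08 Å for C6-N2 at the transition state is 0.07 Å shorter than the calculated value and counts as a hit. The contact from the ethyl carbon to oxygen is found with C6-O5 at 2.17 Å, to be compared with C6-O5 at 1.42 Å at the product end of the path. On this distance, the blind forecast of 2.12 Å for C6-O5 at the transition state is 0.05 Å shorter than the calculated value and counts as a hit. The third bond of the ring appears with C4-N2 at 1.50 Å.

How far each bond has come is read from bond orders, where by bond order is meant the Wiberg bond order in the IAO basis, at B3LYP-D3(BJ)/def2-SVP. In these terms C4-N2 stands at 89% of its change in bond order at the transition state, while C6-N2 stands at 59% of its change in bond order and C6-O5 stands at 39% of its change in bond order. Across the set, on average the three forming and breaking bonds stand at 62% of their change in bond order. As to where the saddle point lies on the path, the blind forecast that the transition state would be central does not hold: the transition state is late.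

The remaining question is the height of the climb. For the energies, the level is M06-2X/def2-TZVP//B3LYP-D3(BJ)/def2-SVP in the gas phase and the energies are given in electronic energy, unless something else is named; a barrier is counted from the complex of the two partners. Splitting the energy of the saddle point between the two molecules shows that the 28.0 kcal/mol of electronic energy to distort partner A, the 65.9 kcal/mol of electronic energy to distort partner B and the electronic interaction energy of -39.4 kcal/mol between them add up to the barrier of 54.5 kcal/mol in electronic energy above the separated molecules at B3LYP-D3(BJ)/def2-SVP in the gas phase. From the other starting point the calculation yields a barrier of 68.5 kcal/mol in electronic energy above the complex of the two partners at M06-2X/def2-TZVP//B3LYP-D3(BJ)/def2-SVP in the gas phase. Against this number, the blind forecast of 47.0 kcal/mol for the barrier in electronic energy above the complex of the two partners at M06-2X/def2-TZVP//B3LYP-D3(BJ)/def2-SVP in the gas phase lies 21.5 kcal/mol under the calculated value.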